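How far along its path does the saddle point of this step lie, and does that go with the other steps of its class?

Let us begin with the groups that sit on the reacting atoms in the reaction as drawn: `O=[C:8]=[CH:4]Br.COc1ccccc1[CH:1]=[O:9]>>COc1ccccc1[C@H:1]1[C@@H:4](Br)[C:8](=O)[O:9]1`. Two molecules stand on the left. The one written `O=[C:8]=[CH:4]Br` is a ketene. Its central carbon is C8, which has a double bond to an oxygen on one side and a double bond to C4 on the other. C8 carries nothing else. C4 bears a bromine and one hydrogen. The other molecule, `COc1ccccc1[CH:1]=[O:9]`, is an aromatic aldehyde. Its carbonyl carbon is C1, which has a double bond to O9 and bears one hydrogen and a benzene ring. That ring carries a methoxy group on the ring carbon next to the one joined to C1. O9 has no other group on it.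

As drawn, from left to right, this step is a [2+2] cycloaddition of a ketene with a carbonyl compound to a beta-lactone.

Now the account of the bonds. Two bonds form, both between the two molecules. C4-C1 forms, a new carbon-carbon bond that joins the carbon bearing the bromine to the carbon bearing the benzene ring. C8-O9 forms, a new carbon-oxygen bond. C4-C8 drops to a single bond, and C1-O9 drops to a single bond. The oxygen that C8 brought with it in the ketene stays on C8 as a carbonyl oxygen.

The product is `COc1ccccc1[C@H:1]1[C@@H:4](Br)[C:8](=O)[O:9]1`. It has a four-membered ring of three carbons and one oxygen. Going round that ring, C1 is bonded to C4, C4 to C8, C8 to O9, and O9 back to C1. C1 bears its hydrogen and the benzene ring with the methoxy group, C4 bears its bromine and hydrogen, and C8 bears the carbonyl oxygen. C1 and C4 are both drawn with a defined configuration.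

How far have C4-C1 and C8-O9 come at the saddle point, on the path followed from there down to both ends?

Energies are electronic, at B3LYP-D3(BJ)/def2-SVP in the gas phase, counted from the complex of the two partners; how far a bond has come means the share made of its change in Wiberg bond order between the path's two ends. 19.2 kcal/mol up to the saddle point, -26.2 kcal/mol from end to end of the path. The saddle point in numbers: C4-C1 2.51 Å (bond order 0.19) and C8-O9 1.66 Å (bond order 0.55). On the mean the two forming bonds have come 36% of their way at the saddle point; the 342 steps of its class computed alike show a median of 34%, eight of ten between 29% and 41%: this step lies inside that span. Of these steps the half with a reaction energy of -30.7 kcal/mol or under has its saddle points at a median of 32%, the other half at 36%: 4 points apart, the more downhill half the less far along, but step by step the tie is weak (a correlation of +0.33 between reaction energy and progress; under +0.50): in this class the two halves do not part clearly; this step is of the less downhill half. The 87 classes computed alike, cut in three by their median reaction energies: in the most downhill third (-107.9 kcal/mol to -31.5 kcal/mol) the classes' saddle points lie at a median of 27%, in the middle third at 39%, in the third at the uphill end (-9.5 kcal/mol to +39.7 kcal/mol) at 51%; this step's class, at -30.7 kcal/mol, is of the middle third; for related steps textbooks know this direction, the more downhill the earlier the saddle point, as the Hammond postulate. On a next step of this step's class allow for 7 points to either side of the class's median: eight of ten or more of its steps lie within that.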